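At the saddle point of this step, how far do the two end nitrogens of the azide stand from the ring carbons?

Let us put the reaction on the board: `CC(C)O[C:7]1=[CH:3]CCC[C@@H:5]1[N:2]=[N+:8]=[N-:9]>>CC(C)O[C:7]1=[CH:5]CCC[C@H:3]1[N:9]=[N+:8]=[N-:2]`. As drawn, from left to right, this step is a [3,3]-sigmatropic shift of an allylic azide (Winstein rearrangement). The two sides of this step are mirror images of one molecule, which a drawing without stereo marks does not show: the step is degenerate.

Now we read the drawing slowly. The drawn ring has six atoms. The isopropoxy group sits on C7, and C7 is the middle carbon of the stretch C3, C7, C5. On the left, C7-C3 is the double bond, and C5 carries the azide through N2, with N8 in the middle of the chain and N9 at its end. Going across to the right, N9-C3 forms and N2-C5 breaks. C7-C3 drops to a single bond, and C5-C7 rises to a double bond. N2-N8 and N8-N9 are drawn double on both sides.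

That leaves us with several open questions. How long are the two reacting bonds at the saddle point? How far has each of them come, and where between the two ends does the saddle point lie? How high is it?

We begin with the geometry. The calculation locates a transition state with a single imaginary frequency of 288i cm-1, and the path runs in one stage. The optimised structure has N9-C3 at 2.18 Å and N2-C5 at 2.10 Å at the transition state. For scale, we can set beside these N2-C5 at 1.49 Å at the reactant end of the path and N9-C3 at 1.49 Å at the product end of the path.

Distances alone leave the progress of each bond open, and we need a measure for it. Here, by bond order is meant the Wiberg bond order in the IAO basis, by charge the IAO charge, at B3LYP-D3(BJ)/def2-SVP. Which of the two reacting bonds has come further? At the saddle point we find a bond order of 0.32 for N9-C3 at the transition state and a bond order of 0.37 for N2-C5. N9-C3 has made 34% of its change in bond order, and N2-C5 has made 61% of its change in bond order. N2-C5 is further along than N9-C3 at the transition state.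

What about the bonds in the carbon stretch and the azide chain? The carbon stretch has a bond order of 1.35 for C5-C7 at the transition state and a bond order of 1.39 for C7-C3. In the chain, we read a bond order of 1.85 for N2-N8 and a bond order of 1.93 for N8-N9.

Where does this place the structure along the path? On average the two forming and breaking bonds stand at 48% of their change in bond order, and the saddle point is central.

Now for the energies. Throughout, the level is ωB97M-V/def2-TZVP//B3LYP-D3(BJ)/def2-SVP in the gas phase and the energies are given in electronic energy, unless something else is named; a barrier is counted from the minimum at the reactant end of the path. How high is the saddle point? The climb comes out as a barrier in electronic energy above the minimum at the reactant end of the path at ωB97M-V/def2-TZVP//B3LYP-D3(BJ)/def2-SVP in the gas phase that comes to 26.0 kcal/mol. And where does the step end? The path ends with a reaction energy of -4.1 kcal/mol in electronic energy between the minima at the two ends of the path at ωB97M-V/def2-TZVP//B3LYP-D3(BJ)/def2-SVP in the gas phase.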